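How high is the barrier when this tertiary amine meets the allyl bromide, and how long are the two changing bonds at the saddle point?

Let us begin with what the forecaster had in front of it. It could see the structures and the bonds that change, and it could see none of the calculation's numbers. Here is the step as drawn: `[C@H]1(CC[C@H](CC1)CC[N:1]1CCc2c(cc(cc2)Cl)[C@@H](C)C1)N1C([C@@H]2[C@H](C1=O)CCCC2)=O.[CH2:7](C=C)[Br:8]>>C=C[CH2:7][N@@+:1]1(CC[C@H]2CC[C@H](N3C(=O)[C@H]4CCCC[C@H]4C3=O)CC2)CCc2ccc(Cl)cc2[C@@H](C)C1.[Br-:8]`

The change drawn is a displacement of halide from an alkyl halide by a tertiary amine.

Read the drawing with care. N1 is a ring nitrogen bonded to three carbons, and C7 is the methylene carbon of the allyl bromide, bonded to Br8. Both reactants are neutral. On the product side stand a quaternary ammonium cation, with the positive charge on N1, and the bromide anion. N1-C7 forms and C7-Br8 breaks.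

The forecaster reasoned that two neutral partners must separate charge here, and it judged this the main contribution to the barrier. The forecaster expected the vinyl group to help by overlapping with a flattening C7. The forecaster judged bromide a good leaving group. The forecaster thought that a primary C7 and a basic amine should ease the attack. Weighing these, the forecaster guessed one figure for the barrier. The forecaster expected C7-Br8 to be stretched beyond its normal length at the saddle point, and it expected N1-C7 to be longer than a finished bond.

Now to the calculation. The energies and coordinates were computed with the neural network potential OrbMol v2. Throughout, counting starts at the two partners' complex, with gas-phase free energy (1 atm, 298 K, low modes after Grimme), except where stated. The charges and the Wiberg bond orders stem from GFN2-xTB.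

How high is the climb? For this pair of reactants the calculation finds a barrier that comes to 27.0 kcal/mol; the blind guess of 18.0 kcal/mol for the barrier proved 9.0 kcal/mol too low. The path started from one starting conformer.

How far have the two bonds changed at the transition state? The optimised structure there has a bond order of 0.43 for C7-Br8 at the transition state, beside a bond order of 0.37 for N1-C7.

Take the breaking bond on its own. The allyl bromide shows C7-Br8 measuring 1.96 Å at the reactant end of the path. The saddle point has C7-Br8 measuring 2.58 Å at the saddle point; the forecast of 2.50 Å for C7-Br8 ended up 0.08 Å too short.

The forming bond remains. The ammonium cation shows N1-C7 at 1.52 Å in the path's last minimum. The saddle point, for its part, has an N1-C7 separation of 1.98 Å at the saddle point; the forecast of 2.10 Å for N1-C7 ended up 0.12 Å too long. The potential was fitted to ωB97M-V with def2-TZVPD.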